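In `CC(=O)c1ccc([C@H:1]2[CH2:7][CH:3]=[N:5]2)cc1>>CC(=O)c1ccc(/[CH:1]=[N:5]\[CH:3]=[CH2:7])cc1`, C7-C1 breaks, C7-C3 rises to a double bond, N5-C1 rises to a double bond and C3-N5 drops to a single bond. The step drawn here, read from left to right, is a four-electron ring opening of a 1-azetine. The drawn reactant holds a four-membered ring of three carbon atoms and one nitrogen atom. In this ring, C1 carries the aryl ring, whose acetyl group stands para to the point of attachment; C7 is a methylene carbon and C3 bears one hydrogen. The product is an open chain in which C1, N5, C3 and C7 are linked in a row, with the aryl ring still on C1. How far has C7-C1 stretched at the saddle point? Have the other three bonds moved with it, and where between the two ends does the saddle point stand? How high is it, and where does the step end?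

The reactant has a C7-C1 distance of 1.57 Å at the reactant end of the path, and the optimised saddle point has a C7-C1 distance of 2.16 Å at the transition state. For the comparisons that come next, the charges are IAO charges and the bond orders are of Wiberg's kind, in the IAO basis, at B3LYP-D3(BJ)/def2-SVP. The breaking bond shows a C7-C1 bond order of 0.53 at the transition state, and C7-C1 has made 47% of its change in bond order. The other three bonds carry a C7-C3 bond order of 1.32, an N5-C1 bond order of 1.30 and a C3-N5 bond order of 1.62. Between reactant and product, the saddle point is central, and the path has a single stage. Does charge gather on either end of the breaking bond? The methylene carbon holds -0.29 e on C7 at the reactant end of the path and -0.34 e on C7 at the transition state. The carbon bearing the aryl ring holds 0.01 e on C1 at the reactant end of the path and 0.05 e on C1 at the transition state.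

For the height of this point, energies are given in electronic energy at M06-2X/def2-TZVP//B3LYP-D3(BJ)/def2-SVP in the gas phase, unless something else is named, and a barrier is counted from the reactant at its lowest located minimum. The calculation gives a barrier of 38.2 kcal/mol in electronic energy above the reactant at its lowest located minimum at M06-2X/def2-TZVP//B3LYP-D3(BJ)/def2-SVP in the gas phase. Does a surrounding medium change the picture of the climb? Going from the gas phase to the SMD (solvation model based on density) continuum model of acetonitrile at B3LYP-D3(BJ)/def2-SVP, in electronic energy, moves the barrier, counted from the reactant at its lowest located minimum, by 0.9 kcal/mol, which counts as about the same. The step closes with a reaction energy of -4.8 kcal/mol in electronic energy between the separate, relaxed molecules of the two sides at M06-2X/def2-TZVP//B3LYP-D3(BJ)/def2-SVP in the gas phase.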